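Problem. A four-membered ring falls apart into two molecules: `C[N:5]1[C:2](=O)[CH:4](N)[CH2:8]1>>N[CH:4]=[CH2:8].C[N:5]=[C:2]=O`. What follows is electronic energy at B3LYP-D3/TZVP in the gas phase wherever nothing else is named, with each barrier counted from the reactant as the data set optimised it on its own. The energies are the RGD1 data set's own, at B3LYP-D3/TZVP; the set assigned the saddle point to this reaction with a trained classifier and reports no path followed from it at a DFT level; bond orders and charges are ours, at B3LYP-D3(BJ)/def2-SVP on the data set's geometries. How high is the barrier, and what are the lengths of the two breaking bonds C4-C2 and C8-N5 at the transition state?

Solution. Read the reactant `C[N:5]1[C:2](=O)[CH:4](N)[CH2:8]1` as drawn. The ring has four atoms: N5, C2, C4 and C8. N5 carries a methyl group, C2 carries the carbonyl oxygen, C4 carries the amino group, and C8 is a methylene. The products are `N[CH:4]=[CH2:8]` and `C[N:5]=[C:2]=O`. Setting the two sides next to each other gives the bookkeeping. C4-C2 breaks and C8-N5 breaks; these are two opposite edges of the ring. The other two edges stay: C4-C8 rises to a double bond, and N5-C2 rises to a double bond. So all four ring atoms take part, and at the saddle point the reacting atoms form a ring of four atoms.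

That leaves the open questions. Are the two breaking bonds stretched alike at the saddle point, or is one of them further gone than the other? Where does the saddle point stand between the two sides? And how high is it?

Lengths to begin with: the calculation gives 1.74 Å for C4-C2 and 2.28 Å for C8-N5 at the transition state. To put this in terms of bonding I need a definition: bond orders are Wiberg bond orders in the IAO basis and charges are IAO charges, at B3LYP-D3(BJ)/def2-SVP on the data set's geometries. On the two breaking edges, the bond order of C4-C2 at the transition state, 0.59, is larger than that of C8-N5, 0.29. As shares of each bond's own change, C4-C2 stands at 35% of its change in bond order at the transition state, and C8-N5 stands at 70% of its change in bond order. The two edges that stay show, by the calculation, C4-C8 with a bond order of 1.25 and N5-C2 with a bond order of 1.41. On the position of the saddle point: on average the two breaking bonds stand at 52% of their change in bond order, and this is a central transition state.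

What charges sit on the two atoms of the C8-N5 edge at the saddle point? The calculation gives C8 with a charge of -0.15 e at the transition state and N5 with a charge of -0.39 e.

Now the energies. For the ring opening the calculation gives a 55.1 kcal/mol barrier in electronic energy at B3LYP-D3/TZVP in the gas phase (above the reactant as the data set optimised it on its own). Between the two sides it gives a reaction energy of 5.2 kcal/mol in electronic energy at B3LYP-D3/TZVP in the gas phase (between the molecules of the two sides, each as the data set optimised it on its own). For the way back, ring closure out of the two products, it gives a reverse barrier of 50.0 kcal/mol in electronic energy at B3LYP-D3/TZVP in the gas phase (above the separate products, each as the data set optimised it on its own).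

The answer: a barrier of 55.1 kcal/mol in electronic energy at B3LYP-D3/TZVP in the gas phase (above the reactant as the data set optimised it on its own); C4-C2 at 1.74 Å and C8-N5 at 2.28 Å at the transition state.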